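The bonds at stake in `C[B:5](C1CC1)[CH2:6][C:7]#[N:8]>>C[B:5](C1CC1)[N:8]=[C:7]=[CH2:6]` are B5-N8, which forms, and B5-C6, which breaks. Boron carries a methyl group and a cyclopropyl ring on both sides of the arrow. C6 is a methylene group that starts on boron and ends attached to C7 alone. C6-C7 is drawn single on the left and double on the right, and C7-N8 is drawn triple on the left and double on the right. The step drawn here, read from left to right, is a 1,3 shift of boron from carbon to nitrogen in alpha-boryl nitriles.

The saddle point and the minima on both sides were optimised at B3LYP-D3(BJ)/def2-SVP, and every other level below is a single point on those structures. How high is the saddle point at the level of the optimisation, and where does the product lie? Unless something else is named, an energy here is an electronic energy at B3LYP-D3(BJ)/def2-SVP in the gas phase and a barrier is counted from the reactant at its lowest located minimum. The step has a barrier of 30.0 kcal/mol at B3LYP-D3(BJ)/def2-SVP in the gas phase, in electronic energy, above the reactant at its lowest located minimum. Its two ends come with a -4.7 kcal/mol reaction energy at B3LYP-D3(BJ)/def2-SVP in the gas phase, in electronic energy, between the reactant and the product, each at its lowest located minimum.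

What do the numbers become once the dispersion term is left out? The single point on the saddle point yields a barrier of 31.3 kcal/mol at B3LYP/def2-SVP//B3LYP-D3(BJ)/def2-SVP in the gas phase, in electronic energy, above the reactant at its lowest located minimum. The two ends then come with a -5.8 kcal/mol reaction energy at B3LYP/def2-SVP//B3LYP-D3(BJ)/def2-SVP in the gas phase, in electronic energy, between the reactant and the product, each at its lowest located minimum. At B3LYP-D3(BJ)/def2-SVP, in electronic energy, the D3(BJ) dispersion term lowers the barrier, counted from the reactant at its lowest located minimum, by 1.3 kcal/mol.

What happens when the dispersion term stays and only the basis set is exchanged? This single point returns a barrier of 30.5 kcal/mol at B3LYP-D3(BJ)/6-31G(d)//B3LYP-D3(BJ)/def2-SVP in the gas phase, in electronic energy, above the reactant at its lowest located minimum. For the ends of the step there is a -1.1 kcal/mol reaction energy at B3LYP-D3(BJ)/6-31G(d)//B3LYP-D3(BJ)/def2-SVP in the gas phase, in electronic energy, between the reactant and the product, each at its lowest located minimum. Going from B3LYP-D3(BJ)/def2-SVP to B3LYP-D3(BJ)/6-31G(d)//B3LYP-D3(BJ)/def2-SVP, in electronic energy in the gas phase, moves the barrier, counted from the reactant at its lowest located minimum, by 0.5 kcal/mol: the two values count as about the same.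

What does a second functional give on the basis set of the optimisation? The saddle point now stands at a barrier of 30.3 kcal/mol at ωB97X-D/def2-SVP//B3LYP-D3(BJ)/def2-SVP in the gas phase, in electronic energy, above the reactant at its lowest located minimum. The step carries a -0.8 kcal/mol reaction energy at ωB97X-D/def2-SVP//B3LYP-D3(BJ)/def2-SVP in the gas phase, in electronic energy, between the reactant and the product, each at its lowest located minimum. Going from B3LYP-D3(BJ)/def2-SVP to ωB97X-D/def2-SVP//B3LYP-D3(BJ)/def2-SVP, in electronic energy in the gas phase, moves the barrier, counted from the reactant at its lowest located minimum, by 0.3 kcal/mol: the two values count as about the same.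

And what does that second functional give with another basis set? The calculation arrives at a barrier of 32.5 kcal/mol at ωB97X-D/6-311+G(d,p)//B3LYP-D3(BJ)/def2-SVP in the gas phase, in electronic energy, above the reactant at its lowest located minimum. The ends of the step come with a 3.1 kcal/mol reaction energy at ωB97X-D/6-311+G(d,p)//B3LYP-D3(BJ)/def2-SVP in the gas phase, in electronic energy, between the reactant and the product, each at its lowest located minimum. Going from B3LYP-D3(BJ)/def2-SVP to ωB97X-D/6-311+G(d,p)//B3LYP-D3(BJ)/def2-SVP, in electronic energy in the gas phase, raises the barrier, counted from the reactant at its lowest located minimum, by 2.5 kcal/mol.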